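Which bonds have to be made and broken in `O=[S@@:6](c1cc(F)cc(F)c1)[O:1][CH2:5][C:7]#[CH:3]>>O=[S@:6](c1cc(F)cc(F)c1)([CH:3]=[C:7]=[CH2:5])=[O:1]`, and what stands at the reacting atoms on each side?

As drawn, from left to right, this step is a [2,3] rearrangement of a propargyl sulfinate to an allenyl sulfone.

C3-S6 has to be made and C5-O1 has to be broken. The reactant is a sulfinate ester, neutral as drawn: S6 carries an unlabelled oxygen by a double bond, a difluorophenyl ring whose two fluorines stand meta to S6, and O1 by a single bond. O1 is bonded to C5, a methylene carbon, and C5 is bonded to C7. C7 and C3 share a triple bond, and C3, the alkyne end, carries one hydrogen. The product is a sulfone, also neutral as drawn, in which S6 holds two oxygens by double bonds, the difluorophenyl ring and C3. S6 has three neighbours in the reactant and four in the product. O1 is one of the two doubly bonded oxygens: O1-S6 rises to a double bond, and O1 has S6 as its sole partner. C3, C7 and C5 form an allene with C7 at its centre. C7-C5 rises to a double bond, and C3-C7, a triple bond in the reactant, is a double bond in the product. C3 bears S6 and one hydrogen, and C5 is a methylene end.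

By reaction energy is meant the difference between the reactant and the product, each at its lowest located minimum; the energies are electronic, in the gas phase; the two levels differ in how the energy is computed, not in the structures: the geometries are those of B3LYP-D3(BJ)/def2-SVP.

From M06-2X/def2-TZVP to ωB97M-V/def2-TZVP this step's reaction energy goes from -11.2 kcal/mol to -13.9 kcal/mol: a shift of -2.7 kcal/mol.

In this class, with 78 steps counted, the same change of level shifts the reaction energy by -3.1 kcal/mol in the median, by -3.6 kcal/mol to -2.5 kcal/mol in eight of ten; among those counted, this step lies inside that span.

Given a further step of the class, the class's rule gives that step's reaction energy at ωB97M-V/def2-TZVP as the one at M06-2X/def2-TZVP less 3.1 kcal/mol, with a margin of 0.6 kcal/mol, as far as that span reaches from the median; the margin tells how well the one level can stand in for the other in this class, not how accurate either is.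

This step by the rule: -11.2 kcal/mol less 3.1 kcal/mol comes to -14.3 kcal/mol, where ωB97M-V/def2-TZVP gives -13.9 kcal/mol, a gap of 0.4 kcal/mol, inside the margin.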